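Which bonds change in `Fc1c(F)c(F)c([N:7]=[N+:1]=[N-:2])c(F)c1F.C[C:9](C)=[CH2:5]>>C[C:9]1(C)[N:2]=[N:1][N:7](c2c(F)c(F)c(F)c(F)c2F)[CH2:5]1`, and how high is the barrier of this step?

Start with the bonds. Two new bonds have to be made, N7-C5 and N2-C9. Nothing has to be cut outright as drawn: every pair of atoms joined on the left stays joined on the right. Two drawn double bonds give up order: N7-N1 drops to a single bond, and C5-C9 drops to a single bond.

Now read the left side slowly. The azide group is a chain of three nitrogens, N7, N1 and N2. N1 is drawn with a formal plus charge and N2 with a formal minus charge. N7 carries the pentafluorophenyl ring, a six-membered carbon ring with a fluorine on each of its five remaining positions. The alkene has two different ends: C5 is a methylene end with two hydrogens, and C9 carries two methyl groups.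

The new partners are the two ends of the nitrogen chain, N7 and N2, and the middle atom N1 takes on no new bond. The pairing can be read straight from the right side: N7 is joined to the methylene end C5, and N2 to the carbon C9 with the two methyl groups.

On the right side the five atoms N7, N1, N2, C9 and C5 make up a five-membered ring, and the formal charges are gone. N7 keeps its fluorinated ring, C9 keeps both methyl groups, and C5 is now a ring methylene.

All of this happens in the same step, and at its saddle point the reacting atoms form a ring of five atoms. How high is the climb to that saddle point?

Energies are electronic, at B3LYP-D3(BJ)/def2-SVP; the barrier is counted from the complex of the two partners; each number in a solvent rests on single points at the gas-phase geometries and is set against the gas phase; 0.5 kcal/mol or less counts as about the same.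

For this addition of the azide to the alkene, the calculation gives a barrier of 21.7 kcal/mol in the gas phase.

In acetonitrile the conductor-like model raises the barrier by 0.4 kcal/mol and SMD lowers it by 1.1 kcal/mol: the first counts as about the same as in the gas phase.

In toluene the conductor-like model raises the barrier by 0.3 kcal/mol and SMD lowers it by 1.8 kcal/mol: the first counts as about the same as in the gas phase.

Between the two solvents in the conductor-like model the barrier differs by 0.1 kcal/mol, which counts as about the same.

The charges are IAO charges.

The labelled atoms are the three azide nitrogens N7, N1 and N2 and the two alkene carbons C5 and C9: at them N7-C5 and N2-C9 form, N7-N1 drops to a single bond, C5-C9 drops to a single bond, and N2-N1 stands double in both drawings.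

Signs aside, the labelled atoms bear 0.29 e less charge at the transition state than at the reactant end of the path.

Of every 100 steps computed alike whose labelled atoms bear over 0.10 e less charge, signs aside, at the transition state, acetonitrile in the conductor-like model lowers the barrier in 31, leaves it about the same in 36 and raises it in 33: this step is one of the 36 with about the same barrier; in SMD acetonitrile lowers this step's barrier.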